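What happens in `C[C:3](C)([NH2:5])[CH:6](N)[C:1]#N>>C[C:3](C)=[CH:6]N.N#[C:1][NH2:5]`, and what do I allow for on the barrier of a step like it?

Start with the drawing and take it slowly. The reactant is one open-chain molecule, a nitrile with amino groups on two neighbouring carbons. C3 carries two methyl groups and the amino group N5, and it is bonded to C6. C6 carries one hydrogen, a second amino group and the cyano group, whose carbon is C1.

What changes in this step is this: a carbon-nitrogen bond forms, a carbon-carbon bond breaks, a carbon-nitrogen bond breaks and a carbon-carbon single bond becomes a double bond; the class of this step holds steps that start from one molecule, taken from two public data sets and computed anew, that share one pattern of such changes with it. In the steps of one class the same bonds change and the same ones share an atom; the members have at most 10 non-hydrogen atoms.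

Now follow the labelled atoms. C3-N5 breaks and N5-C1 forms, so the amino group passes from C3 to the cyano carbon. C6-C1 breaks, and the cyano carbon parts from C6 with N5 on it. C3-C6 rises to a double bond. At the saddle point the reacting atoms form a ring of four atoms: C3, C6, C1 and N5. Two molecules result: cyanamide, where C1 now bears N5, and an alkene with C3 bearing the two methyl groups at one end and C6 bearing the hydrogen and the second amino group at the other.

On geometries from B3LYP-D3(BJ)/def2-SVP throughout: electronic energies in the gas phase, with barriers from the minimum at the reactant end of the path. This step's barrier reads 77.4 kcal/mol at M06-2X/def2-TZVP and 75.8 kcal/mol at ωB97M-V/def2-TZVP, a move by -1.6 kcal/mol. In its class, 419 steps computed alike, the same change comes to +0.1 kcal/mol in the median and to between -1.2 kcal/mol and +1.2 kcal/mol in eight of ten: this step lies under the lower end of that span. In the median the class hardly moves, by +0.1 kcal/mol: what matters is the allowance; for a next step of this class computed alike, add the class's median to its barrier at M06-2X/def2-TZVP and allow 1.3 kcal/mol either way for the barrier at ωB97M-V/def2-TZVP: of the steps counted, eight of ten or more bear that out. Taken as it is, this step's barrier at M06-2X/def2-TZVP misses the one at ωB97M-V/def2-TZVP by 1.6 kcal/mol; with the median added it reads 77.5 kcal/mol and misses by 1.7 kcal/mol: outside the allowance; for this one step adding the median widens the miss. This step is itself among the 419 steps counted.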